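`CC/[C:9](=[N:4]\C)[O:1][c:6]1ccccc1>>CC[C:9]([N:4](C)[c:6]1ccccc1)=[O:1]`

`C/[N:4]=[C:9](\c1ccccn1)[O:1][c:6]1ccccc1>>C[N:4]([C:9](c1ccccn1)=[O:1])[c:6]1ccccc1`

As drawn, from left to right, either reaction is a Chapman rearrangement.

The ethyl member and the 2-pyridyl member differ in a single group, the one on C9: the ethyl member carries an ethyl chain there, the 2-pyridyl member a 2-pyridyl ring. The rest of the two reactants is the same. Each is an aryl imidate in which C9 is double-bonded to N4 and single-bonded to O1, N4 carries a methyl group, and O1 carries a phenyl ring through its carbon C6. The ethyl group is attached to C9 through its methylene carbon. The 2-pyridyl group is a six-membered ring with one nitrogen, and the ring carbon bonded to C9 stands next to that nitrogen.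

In both reactions the phenyl ring passes from oxygen to nitrogen: C6-N4 forms and C6-O1 breaks in the same step. As drawn, O1-C9 rises to a double bond and C9-N4 drops to a single bond. C9 itself neither forms nor breaks a bond; it stays attached to O1, N4 and the changed group. That group therefore sits on the atom directly bonded to O1 and N4, two bonds away from C6, and it appears unaltered in the product. Each product is an amide with C9 as its carbonyl carbon and O1 as its carbonyl oxygen, and N4 bears the methyl group and the phenyl ring. The ethyl member gives a propanamide, and the 2-pyridyl member gives the amide with the 2-pyridyl ring on C9.

The zero of both barriers is the reactant at its lowest located minimum; the geometries come from B3LYP-D3(BJ)/def2-SVP for both kinds of energy, the harmonic frequencies from the same level; a gap is called only where it is larger than 1.0 kcal/mol; every barrier below is computed at B3LYP-D3(BJ)/def2-SVP in the gas phase; for the free energies every molecule counts as an ideal gas at 1 atm and 298.15 K.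

The ethyl member's barrier stands at 40.5 kcal/mol and the 2-pyridyl member's at 39.1 kcal/mol in electronic energy; between the two lies a gap of 1.4 kcal/mol, the 2-pyridyl member being the lower.

In free energy the barrier is 39.5 kcal/mol for the ethyl member and 38.9 kcal/mol for the 2-pyridyl member; the gap, 0.6 kcal/mol, is too close to call.

Going from electronic energy to free energy, the barrier of the ethyl member moves by -1.0 kcal/mol, that of the 2-pyridyl member by -0.2 kcal/mol; with its sign, as the 2-pyridyl member's barrier less the ethyl member's, the gap reads -1.4 kcal/mol and then -0.6 kcal/mol: a move of 0.8 kcal/mol.

Over 178 counted pairs, made of 132 reactions of this class, barriers move by 1.0 kcal/mol in the median, gaps by 0.5 kcal/mol, each taken without its sign; in eight of ten pairs the gap moves by 0.9 kcal/mol at most; 99 of the pairs have a gap that is called in electronic energy: in free energy the order is kept in 79 of these, turned round in none and too close to call in 20; this pair is one of those counted.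

Should a further pair of this class come up, the gap in free energy is estimated as the gap in electronic energy, plus or minus 0.9 kcal/mol in eight cases of ten; against a gap's 0.5 kcal/mol, a barrier's own median move is 1.0 kcal/mol: twice as much or more; how true the harmonic treatment is lies outside these numbers.

This pair's gap moves by 0.8 kcal/mol, within the 0.9 kcal/mol that eight of ten keep; the 2-pyridyl member has the lower barrier in electronic energy; in free energy the two are too close to call.

How often such an estimate holds was counted on some computed cases of the class; for further cases it may hold less often.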